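Take the reaction as drawn, `CC(=O)OCc1cc[c:2](-[c:3]2[n:7][o:6][c:8](=O)[o:5]2)cc1>>CC(=O)OCc1cc[c:2]([N:7]=[C:3]=[O:5])cc1.O=[C:8]=[O:6]`, and begin with the bonds that have to be made and broken: C2-N7 has to form, while C2-C3, N7-O6 and C8-O5 have to break. As drawn, from left to right, this step is a loss of carbon dioxide from a dioxazolone to an isocyanate (the Lossen type).

What are you looking at on the left? The reactant is a benzene ring with two groups para to each other, and it carries no formal charge. One group is a methylene bearing an acetate ester, and it stands unchanged on both sides of the arrow. The other is the dioxazolone, a five-membered ring attached through C3 to the benzene carbon C2. Walk round that ring and you meet C3, N7, O6, C8 and O5, and then C3 again. C3 is doubly bonded to N7 and singly bonded to O5. N7 has just two neighbours, C3 and O6. C8 stands between O6 and O5 and bears a carbonyl oxygen outside the ring.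

Where does the benzene carbon end up? C2 starts on C3 and ends on N7, its neighbour in the ring. The ring opens at N7-O6 and at C8-O5, and it is gone on the right.

What becomes of the atoms that are set free? C3-O5 rises to a double bond, and O6-C8 rises to a double bond. The benzene ring now bears the isocyanate group at C2, with N7 double-bonded to C3 and C3 double-bonded to O5. O6 and C8, with the carbonyl oxygen on C8, make up the carbon dioxide.

Gas phase, electronic energies, barriers from the reactant at its lowest located minimum; the geometries come from B3LYP-D3(BJ)/def2-SVP. This step's barrier is 42.3 kcal/mol at B3LYP-D3(BJ)/def2-SVP and 37.9 kcal/mol at B3LYP-D3(BJ)/def2-TZVP: it moves by -4.4 kcal/mol. Eight of ten of the 132 steps of its class computed alike show a move between -4.5 kcal/mol and -3.1 kcal/mol, with a median of -3.9 kcal/mol: this step lies inside that span. A next step of this class computed alike: its barrier at B3LYP-D3(BJ)/def2-SVP plus the class's median, give or take 0.8 kcal/mol, is what to expect at B3LYP-D3(BJ)/def2-TZVP: it held in eight of ten or more of these steps. Tried on this step: 38.4 kcal/mol expected, 37.9 kcal/mol found at B3LYP-D3(BJ)/def2-TZVP: off by 0.5 kcal/mol, inside the allowance. On the same geometries the more reliable ωB97M-V/def2-TZVP gives this step a barrier of 45.2 kcal/mol.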